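`C1CCC([C@@H:7]([CH:8]=[CH2:6])[S:9][C:2]#[N:4])C1>>C1CCC(/[CH:7]=[CH:8]/[CH2:6][N:4]=[C:2]=[S:9])C1`

`N#Cc1cccc([C@@H:7]([CH:8]=[CH2:6])[S:9][C:2]#[N:4])c1>>N#Cc1cccc(/[CH:7]=[CH:8]/[CH2:6][N:4]=[C:2]=[S:9])c1`

One class holds both reactions shown: taken from left to right as drawn, either one is a [3,3]-sigmatropic rearrangement of an allylic cyanate or thiocyanate to an isocyanate or isothiocyanate.

The single change between the two structures is the group on C7: a cyclopentyl group in the cyclopentyl member and a 3-cyanophenyl group in the 3-cyanophenyl member. On the left-hand side of each reaction stands an allylic thiocyanate. Its C7 bears the varied group, the sulfur atom S9 and a vinyl unit made of C8 and the terminal carbon C6. S9 is bonded to C2, and C2 is triple-bonded to the terminal nitrogen N4. On the right-hand side stands an allylic isothiocyanate, in which C6 is bonded to N4 and double bonds link N4 to C2 and C2 to S9. In both members the right-hand side has the new bond N4-C6, and S9-C7 is gone. C2-S9 rises to a double bond, and C7-C8 rises to a double bond. C8-C6 drops to a single bond, and the triple bond N4-C2 becomes a double bond. On the left-hand side the varied group sits directly on C7, an atom whose bonds change, as a neighbour of S9. On the right-hand side it sits on the same atom, now a carbon of the double bond to C8, two bonds from C6 and three from N4.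

Both reaction energies are defined alike: the difference between the reactant and the product, each at its lowest located minimum, with the left-hand side subtracted; the same structures, those optimised at B3LYP-D3(BJ)/def2-SVP, are used at both levels; lower means more negative or less positive, and a lower member is named only where the two differ by more than 1.0 kcal/mol; the reaction energies compared are electronic ones, for the gas phase.

Taken at M06-2X/def2-TZVP, the reaction energy is -6.6 kcal/mol in the cyclopentyl member's case and -11.6 kcal/mol in the 3-cyanophenyl member's: the 3-cyanophenyl member is lower in reaction energy by 5.0 kcal/mol.

For the reaction energy at ωB97M-V/def2-TZVP the calculation returns -4.4 kcal/mol for the cyclopentyl member and -8.7 kcal/mol for the 3-cyanophenyl member; the two differ by 4.3 kcal/mol, with the 3-cyanophenyl member the lower.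

Run the 3-cyanophenyl member's reaction forwards and the cyclopentyl member's backwards, on paper: the energy of that exchange is the 3-cyanophenyl member's reaction energy less the cyclopentyl member's.

As the level changes, the cyclopentyl member's reaction energy shifts by +2.2 kcal/mol, the 3-cyanophenyl member's by +2.9 kcal/mol; with its sign, the difference is -5.0 kcal/mol before and -4.3 kcal/mol after the change, 0.7 kcal/mol apart.

In this class, where 206 pairs of 148 reactions are counted, a reaction energy shifts by 1.7 kcal/mol in the median, a difference by 0.4 kcal/mol (sizes only); eight in ten differences change by 0.7 kcal/mol at most; 148 pairs can be ranked at M06-2X/def2-TZVP, and at ωB97M-V/def2-TZVP the ranking is unchanged in 142, reversed in none and lost, as too close, in 6; this pair is part of that count.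

If a further pair from the class is to be judged, no correction is applied: the difference at M06-2X/def2-TZVP is taken over at ωB97M-V/def2-TZVP, and eight times out of ten that misses by 0.7 kcal/mol or less; the lower member stays the lower in 142 of 148 pairs that can be ranked; single reaction energies are shifted at least twice as much, 1.7 kcal/mol against 0.4 kcal/mol in the median; the 0.7 kcal/mol reflects how the differences scatter, not how accurate either level is.

The rule, applied to this pair, misses by 0.7 kcal/mol, within the 0.7 kcal/mol allowed; at M06-2X/def2-TZVP as at ωB97M-V/def2-TZVP, the lower reaction energy belongs to the 3-cyanophenyl member.

How often such an estimate holds was counted on some computed cases of the class; for further cases it may hold less often.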